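For the step `CC(=O)[N-:2]/[N+:3](C)=[N:5]/C.C/[CH:1]=[CH:8]/OC(F)(F)F>>CC(=O)[N:2]1[N:3](C)[N:5](C)[C@H:1](C)[C@H:8]1OC(F)(F)F`, which bonds change, between which labelled atoms, and what does each molecule carry at its reacting atoms?

Two bonds have to be made, N5-C1 and N2-C8, and no bond breaks. As drawn, from left to right, this step is a 1,3-dipolar cycloaddition of an azimine to an alkene.

The left side holds two molecules. The first is the azimine, a chain of three nitrogens: N2, N3 and N5. N2 is a terminal nitrogen with the formal negative charge, and it bears an acetyl group. N3 is the middle atom, with the formal positive charge and a methyl group. N5, the other terminal nitrogen, bears a methyl group and is joined to N3 by a double bond. The second molecule is the alkene, drawn as the trans isomer. Its C1 bears a methyl group and one hydrogen, and its C8 bears one hydrogen and a trifluoromethoxy group attached through oxygen.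

The right side holds one neutral molecule, a saturated five-membered ring that runs N2, N3, N5, C1, C8 and back to N2. N5-N3 drops to a single bond, and C1-C8 drops to a single bond. Each of the three ring nitrogens now has three single bonds and no formal charge. The new bond at C1 joins a carbon bearing a methyl group to a nitrogen bearing a methyl group. The new bond at C8 gives that carbon two different ring-external and ring neighbours of note: N2, with its acetyl group, and the oxygen of the trifluoromethoxy group. C1 and C8 are both drawn as stereocentres in the product.

A reaction energy is the difference between the separate, relaxed molecules of the two sides; the two levels differ in how the energy is computed, not in the structures: the geometries are those of B3LYP-D3(BJ)/def2-SVP; the comparison is of electronic energies in the gas phase. For this step the calculation gives a reaction energy of -51.5 kcal/mol at B3LYP-D3(BJ)/def2-SVP and of -40.9 kcal/mol at B3LYP-D3(BJ)/def2-TZVP: a shift of +10.6 kcal/mol. For this class (232 counted steps), the same change of level shifts the reaction energy by +10.0 kcal/mol in the median, by +8.5 kcal/mol to +11.5 kcal/mol in eight of ten; this step, one of those counted, lies inside that span. Given a further step of the class, the estimate of the reaction energy at B3LYP-D3(BJ)/def2-TZVP is the value at B3LYP-D3(BJ)/def2-SVP plus 10.0 kcal/mol, with a margin of 1.5 kcal/mol, that span's farthest reach from its median; such a margin covers the move from one level to the other and says nothing of the error left at the second. This step by the rule: -51.5 kcal/mol plus 10.0 kcal/mol comes to -41.5 kcal/mol; the value computed at B3LYP-D3(BJ)/def2-TZVP is -40.9 kcal/mol, a gap of 0.6 kcal/mol, inside the margin. With the geometries unchanged, a better level, ωB97M-V/def2-TZVP, gives this step a reaction energy of -53.7 kcal/mol.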